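Which bonds change in `CO/C=C/[CH:2]=[CH:8]\[CH:4]=[C:6](\OC)[CH3:5]>>CO/C=C/[CH2:2]/[CH:8]=[CH:4]\[C:6](OC)=[CH2:5]`, and what correction does its barrier carry?

H5-C2 has to form and H5-C5 has to break. The step drawn here, read from left to right, is a [1,5]-sigmatropic hydrogen shift.

The reactant is a neutral open chain of seven carbons, with three carbon-carbon double bonds alternating with single bonds. One end of the chain is an unlabelled carbon that bears a methoxy group and one hydrogen. It is doubly bonded to a second unlabelled carbon, and that double bond is drawn trans. The next double bond joins C2 and C8, each with one hydrogen, and the chain is drawn cis about it. The remaining double bond joins C4, with one hydrogen, to C6. C6 carries no hydrogen: it bears the second methoxy group and C5. C5 is the other end of the chain, a methyl carbon with three hydrogens, and H5 is one of them.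

Between C5 and C2 lie C6, C4 and C8, so the shift of H5 spans five carbons of the chain. Four carbon-carbon bonds along that stretch change their order. C5-C6 rises to a double bond. C4-C8 rises to a double bond. C6-C4 drops to a single bond. C8-C2 drops to a single bond. The carbon skeleton stays as it is, and each methoxy group stays on its carbon.

The product is a neutral isomer of the reactant. C2 is now a methylene carbon bearing the former H5 and a second hydrogen, and it separates the trans double bond at the methoxy end from the two new double bonds. C5 is now a methylene end.

B3LYP-D3(BJ)/def2-SVP, gas phase, for energies, geometries and harmonic frequencies alike; in this class one molecule passes through the saddle point, and both barriers count from the reactant at its lowest located minimum.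

Zero-point energy is what a molecule's vibrations keep at absolute zero; a barrier takes in its change from starting point to saddle point.

46.1 kcal/mol in electronic energy, 43.0 kcal/mol with zero-point energy: a correction of -3.1 kcal/mol.

Four in five of 610 counted reactions of the class show a correction from -3.5 kcal/mol to -2.4 kcal/mol, median -3.0 kcal/mol.

What to try on a further reaction of the class: take off 3.0 kcal/mol, allow a margin of 0.6 kcal/mol; at least four cases in five stayed inside that.

46.1 kcal/mol less 3.0 kcal/mol leaves 43.1 kcal/mol; computed: 43.0 kcal/mol; the gap, 0.1 kcal/mol, lies inside the margin.

How often such an estimate holds was counted on some computed cases of the class; for further cases it may hold less often.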